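`CCC(=O)[C:9]#[N+:4][S-:1].C[C:7](C)=[N:8]C(F)(F)F`

C9-C7 and S1-N8 are the two bonds that have to be made, and no bond has to break completely, in `CCC(=O)[C:9]#[N+:4][S-:1].C[C:7](C)=[N:8]C(F)(F)F>>CCC(=O)[C:9]1=[N:4][S:1][N:8](C(F)(F)F)[C:7]1(C)C`. What else must be read off the drawing before any energy is asked for? C7-N8 drops to a single bond. C9-N4 is drawn triple on the left and double on the right. The formal charges on N4 and S1 are gone on the right. The drawn product holds a five-membered ring.

As drawn, from left to right, this step is a 1,3-dipolar cycloaddition of a nitrile sulfide to an imine. This way round is one of two ways in which these two partners could add; calculation alone does not settle which way such partners take in an experiment.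

Two things have to be known before a barrier means anything. How high does the saddle point between these ends stand? And which energy is being quoted when somebody names that height? How many numbers can honestly be called the barrier of this one saddle point?

A start needs a convention: energies are given in electronic energy at ωB97M-V/def2-TZVP//B3LYP-D3(BJ)/def2-SVP in the gas phase and a barrier is counted from the separated molecules, unless something else is named. On that convention the calculation finds a barrier that comes to 14.8 kcal/mol above the separated molecules, in electronic energy at ωB97M-V/def2-TZVP//B3LYP-D3(BJ)/def2-SVP in the gas phase. The saddle point stays the same from here on, and the kind of energy is what changes. That first number counts no vibrations, so what do they bring? Zero-point energy yields a barrier that comes to 16.2 kcal/mol above the separated molecules, in electronic energy with zero-point energy at ωB97M-V/def2-TZVP//B3LYP-D3(BJ)/def2-SVP in the gas phase. Enthalpy is the next kind of energy to ask about, and it yields a barrier that comes to 15.5 kcal/mol above the separated molecules, in enthalpy at ωB97M-V/def2-TZVP//B3LYP-D3(BJ)/def2-SVP in the gas phase.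

What happens once free energy is the measure? The harmonic treatment at a pressure standard gives a barrier that comes to 29.6 kcal/mol above the separated molecules, in free energy (harmonic, 1 atm) at ωB97M-V/def2-TZVP//B3LYP-D3(BJ)/def2-SVP in the gas phase. As a shift, at B3LYP-D3(BJ)/def2-SVP in the gas phase, free energy (harmonic, 1 atm) in place of electronic energy raises the barrier, counted from the separated molecules, by 14.8 kcal/mol. Can the handling of the low modes be trusted to leave that value alone? Low modes after Grimme give a barrier that comes to 30.5 kcal/mol above the separated molecules, in free energy (low modes after Grimme, 1 atm) at ωB97M-V/def2-TZVP//B3LYP-D3(BJ)/def2-SVP in the gas phase.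

One choice remains to be examined. The standard state of a dissolved species' free energy is the fixed concentration at which that species is taken to be present. With the standard state changed, the harmonic treatment gives a barrier that comes to 27.7 kcal/mol above the separated molecules, in free energy (harmonic, 1 M) at ωB97M-V/def2-TZVP//B3LYP-D3(BJ)/def2-SVP in the gas phase. The low-mode treatment, on the same standard state, gives a barrier that comes to 28.6 kcal/mol above the separated molecules, in free energy (low modes after Grimme, 1 M) at ωB97M-V/def2-TZVP//B3LYP-D3(BJ)/def2-SVP in the gas phase.

Where does the step lead once the saddle point is passed? The path shows a reaction energy that comes to -16.7 kcal/mol between the minima at the two ends of the path, in electronic energy at B3LYP-D3(BJ)/def2-SVP in the gas phase. The path also shows a reaction energy that comes to -29.8 kcal/mol between the minima at the two ends of the path, in electronic energy at ωB97M-V/def2-TZVP//B3LYP-D3(BJ)/def2-SVP in the gas phase.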